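A: Start with the groups as drawn in `[CH2:2]=[C:3]1C=N[CH:9]([NH2:4])[C:1]1(C)O`. C1 carries a methyl group and a hydroxyl group. C9 carries the amino nitrogen N4, and N4 carries H4. C3 stands next to C1 and carries the exocyclic methylene C2. All of this sits on a five-membered ring that also holds a ring nitrogen bonded to C9.

B: And the step itself?

A: It is drawn as `C[C:1]1(O)[C:3](=[CH2:2])C=N[CH:9]1[NH2:4]>>[H]\[N:4]=[CH:9]/N=C\[C:3]([CH3:2])=[C:1](/C)O`. H4 moves from N4 to C2, so C2-H4 forms and N4-H4 breaks. C1-C9 breaks as well, and the ring opens. C9-N4 rises to a double bond, C1-C3 rises to a double bond, and C2-C3 drops to a single bond. The reacting atoms form a ring of six atoms at the transition state.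

B: What should one expect from the structures alone?

A: The forecaster reasoned that this was a retro-ene fragmentation. It argued that C1-C9 and N4-H4 must break in a single cyclic array, so the barrier should be costly. It expected the conjugation gained in the open chain to ease that cost somewhat. The forecaster reasoned that H4 should move ahead of the heavy atoms because it is light, with C2-H4 changing before C1-C9. The forecaster pictured the transition state near the middle of the path. It expected a single stage with no intermediate.

B: Then let us walk the path. What are the ground rules?

A: For the energies, the level is B3LYP-D3(BJ)/def2-SVP in the gas phase and the energies are given in electronic energy, unless something else is named; a barrier is counted from the minimum at the reactant end of the path. For the bonds, by bond order is meant the Wiberg bond order in the IAO basis. Look at C2-H4, N4-H4 and C1-C9: at 24% of the stretch of the path in which the bonds change the electronic energy at B3LYP-D3(BJ)/def2-SVP in the gas phase is 46.1 kcal/mol above the minimum at the reactant end of the path, with C2-H4 at 2.32 Å (bond order 0.03), N4-H4 at 1.03 Å (0.89), C1-C9 at 2.02 Å (0.63).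

B: Where does the transition state lie?

A: The transition state comes at 71% of the stretch of the path in which the bonds change. The blind forecast that the transition state would be central holds: judged by how far the bond changes have come, the transition state is central.

B: How high does it stand?

A: The calculation puts the climb at a 61.4 kcal/mol barrier in electronic energy above the minimum at the reactant end of the path at B3LYP-D3(BJ)/def2-SVP in the gas phase, and next to it stands a 69.7 kcal/mol barrier in electronic energy above the minimum at the reactant end of the path at ωB97M-V/def2-TZVP//B3LYP-D3(BJ)/def2-SVP in the gas phase. The blind forecast of 36.0 kcal/mol for the barrier in electronic energy above the minimum at the reactant end of the path at B3LYP-D3(BJ)/def2-SVP in the gas phase lies 25.4 kcal/mol under the calculated value.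

B: Do C2-H4 and C1-C9 change together or one after the other?

A: The blind forecast that C2-H4 would change before C1-C9 along the path does not hold: along the path C2-H4 lags behind C1-C9. For the two bonds at H4, along the path N4-H4 and C2-H4 change together.

B: And where do those bonds stand beyond the saddle point?

A: At 75% of the stretch of the path in which the bonds change the electronic energy at B3LYP-D3(BJ)/def2-SVP in the gas phase is 59.8 kcal/mol above the minimum at the reactant end of the path, with C2-H4 at 1.47 Å (bond order 0.48), N4-H4 at 1.33 Å (0.43), C1-C9 at 2.44 Å (0.16). The point at 75% of that stretch is not the path's end: its energy stands 51.0 kcal/mol above the minimum at the product end of the path. The step carries a reaction energy of 8.8 kcal/mol in electronic energy between the minima at the two ends of the path at B3LYP-D3(BJ)/def2-SVP in the gas phase.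

B: How many stages does the path have?

A: The blind forecast that the path would run in one stage holds: the path has a single stage.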